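The forecaster had the drawn structures and the list of changing bonds before it, and no number from the calculation. The step as drawn is `O=C(O)C(=O)Nc1sc2c(c1C(=O)O)CC[N@@+:9]([CH2:2][CH:1]=[CH2:3])([O-:5])[C@H]2CNC(=O)c1cc2cc(F)ccc2[nH]1>>c1c2c(ccc(F)c2)[nH]c1C(=O)NC[C@H]1c2c(c(c(NC(=O)C(O)=O)s2)C(=O)O)CC[N:9]1[O:5][CH2:3][CH:1]=[CH2:2]`. The reaction is a [2,3]-sigmatropic shift of an N-allyl amine oxide. In the reactant N9 bears a formal positive charge and O5 a formal negative one. N9 also carries the allyl group through C2, and the double bond of that group lies between C1 and C3. N9 stands in a ring fused to a thiophene, and its ring neighbour carries a side chain with an amide. In the product O5 is bonded to both N9 and C3, N9 has no bond to C2, and the double bond lies between C1 and C2. Thus C3-O5 forms and C2-N9 breaks, while C1-C2 becomes double and C3-C1 becomes a single bond.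

The forecaster reasoned that neutralising the charge-separated nitrogen-oxygen unit would give a strong driving force. It expected a transition state with C2-N9 moderately stretched and C3-O5 long. The forecaster thought C2-N9 weak and polarised, so it expected C3-O5 to be the longer of the two at the transition state. For the barrier, the forecaster argued from simple amine oxides. It reasoned that the amide proton of the side chain or an acid group could bind O5 in the reactant. It reasoned that this binding would be partly lost as O5 bonded to C3, and that the barrier should rise slightly. The forecaster reasoned that the weak bond to nitrogen should lower the barrier a little.

OrbMol v2 (a neural network potential) yielded both energies and geometries. Counting starts at the reactant-side minimum, in gas-phase electronic energy. For this shift of the allyl group, the calculation arrives at a barrier of 23.3 kcal/mol; the blind forecast of 21.0 kcal/mol for the barrier proved 2.3 kcal/mol too low. The overall step carries a -10.0 kcal/mol reaction energy, between the path's two minima. Now the bonds themselves. The bond orders are Wiberg values, taken from GFN2-xTB. The allyl unit shows a C1-C2 bond order of 1.48 at the saddle and a C3-C1 bond order of 1.41. The bonds that form and break show a C3-O5 bond order of 0.45 and a C2-N9 bond order of 0.36. The new bond to oxygen appears in the product with C3-O5 of length 1.43 Å at the product end of the path. The computed saddle point shows C3-O5 at 1.91 Å at the saddle; the forecast of 2.12 Å for C3-O5 was 0.21 Å too long. The bond to nitrogen appears in the reactant with a C2-N9 separation of 1.52 Å at the path's reactant end. The saddle point, finally, has a C2-N9 length of 1.98 Å at the saddle; the guess of 2.00 Å for C2-N9 came out 0.02 Å too long. The guess that C3-O5 would be the longer of the two at the saddle did not hold. The path started from a single initial conformer. The potential was trained to match ωB97M-V in def2-TZVPD. To match DFT on like steps, the energy of the saddle point was lowered by three tenths of a kcal/mol. Not drawn is a hydrogen bond at the start, from a hydrogen on nitrogen to O5.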